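Which bonds have to be made and which broken in `C/[N:5]=[CH:1]/O.C[CH2:9][CH2:2][NH2:7]>>[NH:7]=[CH2:2].C[NH:5][CH:1](O)[CH2:9]C`? Two bonds form, C9-C1 and H7-N5, and two break, C2-C9 and N7-H7. The steps of its class are taken from two public data sets and computed anew: those in which the same pattern of bonds between the same elements forms, breaks and changes in order.

Now take the two molecules in turn. On the left you have `C/[N:5]=[CH:1]/O`, a small molecule built around the double bond C1-N5. What does C1 carry? A hydroxyl group and one hydrogen. N5 carries a methyl group. The partner is `C[CH2:9][CH2:2][NH2:7]`, propylamine, a straight chain of three carbons with the amino group at one end. Its nitrogen, N7, bears two hydrogens, and H7 is one of them. C2 is the methylene carbon attached to N7, and C9 is the middle methylene of the chain, which carries the terminal methyl group.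

What does that do to each side? The chain of the amine is cut between C2 and C9, and H7 passes from N7 to N5. Two bonds change in order as well: C2-N7 rises to a double bond, and C1-N5 drops to a single bond. Where is the ring? At the saddle point the reacting atoms form a ring of six atoms, running C1, N5, H7, N7, C2, C9 and back to C1.

And what comes out? One product is `[CH2:2]=[NH:7]`, methanimine, with its new double bond C2-N7. The other is `C[CH2:9][CH:1](O)[NH:5]C`, in which C1 now bears an ethyl group through C9, and N5 now bears the former H7.

Barriers from the separated molecules, in electronic energy, in the gas phase, on geometries optimised at B3LYP-D3(BJ)/def2-SVP. This step's barrier is 80.5 kcal/mol at M06-2X/def2-TZVP and 82.4 kcal/mol at ωB97M-V/def2-TZVP: it moves by +1.9 kcal/mol. Over 88 steps of the class, computed alike, that change has a median of +1.9 kcal/mol; its middle eight tenths run from +0.4 kcal/mol to +2.6 kcal/mol: this step lies inside that span. For a next step of this class computed alike: add the class's median to the barrier at M06-2X/def2-TZVP and allow for 1.5 kcal/mol: in eight of ten or more of these steps the sum lay that near the barrier at ωB97M-V/def2-TZVP. For this step too the sum came within the allowance: 82.4 kcal/mol, 0.0 kcal/mol from its barrier at ωB97M-V/def2-TZVP; taken as it is, the barrier at M06-2X/def2-TZVP misses that at ωB97M-V/def2-TZVP by 1.9 kcal/mol; this step is itself among the 88 steps counted.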